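In `C=C/[CH:1]=[N+:3](/C)[CH2-:4].C/[CH:2]=[CH:8]\C(F)(F)F>>C=C[C@H:1]1[N:3](C)[CH2:4][C@@H:2](C)[C@H:8]1C(F)(F)F`, C1 carries a vinyl group, N3 a methyl group, and C4 is a bare methylene end. Partner A is `C=C/[CH:1]=[N+:3](\[CH2-:4])C`, which bears C1, N3 and C4, and partner B is `C/[CH:2]=[CH:8]\C(F)(F)F`, which bears C2 and C8. On partner B, C2 bears a methyl group and C8 the trifluoromethyl group. N3 stands between C1 and C4, so these two carbons are the ends of partner A that must reach the alkene. As drawn, from left to right, this step is a 1,3-dipolar cycloaddition of an azomethine ylide to an alkene. Two bonds form, C1-C8 and C4-C2. The alkene bond C8-C2 drops to a single bond, and C1-N3 drops to a single bond. The product `C=C[C@@H:1]1[C@H:8](C(F)(F)F)[C@H:2](C)[CH2:4][N:3]1C` is a ring of five atoms that holds N3, with the vinyl group on C1. By bond order is meant the Wiberg bond order in the IAO basis, by charge the IAO charge, at B3LYP-D3(BJ)/def2-SVP.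

The forecaster reasoned that the azomethine ylide would be a strong electron donor and that the trifluoromethyl group would lower the accepting orbital of the alkene. It expected a low barrier that the vinyl group at C1 and the cis alkene should raise slightly. The forecaster argued that C4 should be the strongest donor end and the most open one. It reasoned that the trifluoromethyl group should polarise the double bond and make the remote carbon C2 the site of attack. The forecaster expected C1-C8 to trail because of the vinyl group on C1 and the trifluoromethyl group on C8. It expected C4-C2 to be the shorter bond at the transition state and further along in bond order than C1-C8.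

How long are the two new bonds at the saddle point? The optimised structure has 2.72 Å for C1-C8 and 2.32 Å for C4-C2 at the transition state. The forecast of 2.35 Å for C1-C8 turned out 0.37 Å too short. The forecast of 2.15 Å for C4-C2 turned out 0.17 Å too short. The path ends with C1-C8 measuring 1.57 Å at the product end of the path and C4-C2 measuring 1.56 Å. At the saddle point the five reacting atoms form a ring, and the path is exo with methyl as the reference group.

How far have the bonds changed by then? The saddle point carries a bond order of 0.17 for C1-C8 at the transition state and a bond order of 0.29 for C4-C2. The bonds of the partners stand at a bond order of 1.30 for C1-N3, a bond order of 1.30 for N3-C4 and a bond order of 1.60 for C8-C2. The two forming bonds have made 21% of their change in bond order on average, and this is an early transition state. The blind forecast that C4-C2 would be further along than C1-C8 at the transition state has the numbers leaning in its favour: they put C4-C2 ahead, though not by enough on every measure for a firm call. Along the path the bonds change in one stage.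

Energies come next. Unless something else is named, barriers are counted from the separated molecules and given in electronic energy, in the gas phase, at ωB97M-V/def2-TZVP//B3LYP-D3(BJ)/def2-SVP. How far apart do the frontier orbitals of the two partners lie? The gap from the HOMO of partner A to the LUMO of partner B at B3LYP-D3(BJ)/def2-SVP, 3.5 eV, is smaller than the gap from the HOMO of partner B to the LUMO of partner A at B3LYP-D3(BJ)/def2-SVP, 6.9 eV. What does it cost to bend each partner into shape? The electronic distortion energy of partner A at B3LYP-D3(BJ)/def2-SVP in the gas phase, 5.7 kcal/mol, and that of partner B, 6.1 kcal/mol, are about the same. Against that cost stands an electronic interaction energy of -16.1 kcal/mol between the two distorted partners at the transition state at B3LYP-D3(BJ)/def2-SVP in the gas phase.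

How high is the saddle point itself? The calculation arrives at a barrier of -0.4 kcal/mol at ωB97M-V/def2-TZVP//B3LYP-D3(BJ)/def2-SVP in the gas phase, in electronic energy, above the separated molecules. Beside it stands a barrier of 3.7 kcal/mol at ωB97M-V/def2-TZVP//B3LYP-D3(BJ)/def2-SVP in the gas phase, in electronic energy, above the complex of the two partners. The separated molecules first bind to a complex that lies 4.1 kcal/mol below them; the saddle point lies above that complex and below the separated molecules: hence the minus sign. The blind forecast of 9.0 kcal/mol for the barrier in electronic energy above the separated molecules at ωB97M-V/def2-TZVP//B3LYP-D3(BJ)/def2-SVP in the gas phase turned out 9.4 kcal/mol too high. Where does the step end? The ring closes with a -66.9 kcal/mol reaction energy at ωB97M-V/def2-TZVP//B3LYP-D3(BJ)/def2-SVP in the gas phase, in electronic energy, between the separate, relaxed molecules of the two sides.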